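`COC(=O)O[C:9]1=[C:8](C)[CH2:1]S[CH2:6]1>>COC(=O)O[c:9]1[c:8](C)[cH:1]s[cH:6]1.[H][H]`

`COC(=O)c1ccc([C:9]2=[C:8](C)[CH2:1]S[CH2:6]2)cc1>>COC(=O)c1ccc(-[c:9]2[c:8](C)[cH:1]s[cH:6]2)cc1.[H][H]`

The two reactions drawn here belong to one class: read from left to right, each is a loss of dihydrogen from a five-membered ring (a 1,4-elimination across the ring).

Both the methoxycarbonyloxy member and the 4-(methoxycarbonyl)phenyl member start from a dihydrothiophene ring of four carbons and one sulfur. Sulfur is bonded to the two methylene carbons, C1 and C6, and the remaining ring carbons, C8 and C9, are joined by the double bond. A methyl group stands on C8 in both members. In both reactions, H1-C1 breaks, C6-H6 breaks and H1-H6 forms. Within the ring, C1-C8 rises to a double bond, C9-C6 rises to a double bond and C8-C9 drops to a single bond. The one group that differs stands on C9. In the methoxycarbonyloxy member, an oxygen on C9 links the ring to a carbonyl carbon that bears a methoxy group. In the 4-(methoxycarbonyl)phenyl member, C9 is bonded directly to a carbon of a benzene ring, and a methoxycarbonyl group occupies the para position of that ring. C9 carries no hydrogen, so neither hydrogen leaves from the atom that holds the group. C9 is bonded directly to C6, which gives up H6, and to C8, which is bonded to C1, the carbon that gives up H1. The products are dihydrogen and a thiophene with the methyl group on C8, the varied group on C9 and one hydrogen each on C1 and C6.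

Either member's barrier starts from the reactant at its lowest located minimum; which barrier is the lower is said only for gaps over 1.0 kcal/mol; the energies in both media rest on the geometries optimised in the gas phase; the kind of energy and the level stay the same throughout: electronic energy, at B3LYP-D3(BJ)/def2-SVP. In the gas phase the calculation gives 61.9 kcal/mol for the methoxycarbonyloxy member and 59.2 kcal/mol for the 4-(methoxycarbonyl)phenyl member; the 4-(methoxycarbonyl)phenyl member's is the lower by 2.7 kcal/mol. The methoxycarbonyloxy member comes to a barrier of 62.4 kcal/mol in a conductor-like polarizable continuum model of toluene, the 4-(methoxycarbonyl)phenyl member to one of 59.4 kcal/mol: the two lie 3.0 kcal/mol apart, and the 4-(methoxycarbonyl)phenyl member has the lower barrier. From the gas phase to the conductor-like model of toluene the methoxycarbonyloxy member's barrier moves by +0.5 kcal/mol and the 4-(methoxycarbonyl)phenyl member's by +0.2 kcal/mol; the 4-(methoxycarbonyl)phenyl member's barrier less the methoxycarbonyloxy member's makes a gap of -2.7 kcal/mol before the change and of -3.0 kcal/mol after, a move of 0.3 kcal/mol. Over 250 counted pairs, made of 218 reactions of this class, a barrier's move has a median size of 0.3 kcal/mol, a gap's move one of 0.1 kcal/mol, and eight of ten gaps move by no more than 0.2 kcal/mol; 75 of the pairs have a gap that is called in the gas phase: in the conductor-like model of toluene the order is kept in 67 of these, turned round in none and too close to call in 8; the class's count takes in this pair too. For a further pair of this class, take the gap in the gas phase as the estimate of the gap in the conductor-like model of toluene, usually to within 0.2 kcal/mol; a barrier by itself moves by 0.3 kcal/mol in the median, at least twice as far as a gap (0.1 kcal/mol); what is counted is what the change of medium does to a pair's gap, not the error of the continuum model. With 0.3 kcal/mol, the move of this pair's gap lies beyond the allowance of 0.2 kcal/mol; the pair's order holds: the 4-(methoxycarbonyl)phenyl member has the lower barrier in the gas phase and in the conductor-like model of toluene.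

How often such an estimate holds was counted on some computed cases of the class; for further cases it may hold less often.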